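The structures of this step are `C[C:5](/[CH:7]=[C:1](/C=O)[CH:8]=[CH2:9])=[C:4]=O>>C[C:5]1=[CH:7][C:1](C=O)=[CH:8][CH2:9][C:4]1=O`. On the left, C4 is the central carbon of a ketene unit: it carries its oxygen and is double-bonded to C5. C5 bears a methyl group and is joined to C7. At the other end of the chain, C9 is a terminal methylene, double-bonded to C8. The formyl group sits on C1, between C7 and C8, and stands on neither of the two atoms that meet.

The step drawn here, read from left to right, is a six-electron ring closure of a dienylketene to a cyclohexa-2,4-dienone.

One bond forms, C4-C9, and no bond breaks. The product holds a six-membered ring. The rest of the change is a shift of the double bonds: C5-C7 and C1-C8 each rise to a double bond, while C4-C5, C7-C1 and C8-C9 each drop to a single bond. How far has the new bond come at the saddle point, and where do the five others stand by then? Does charge pass between the two atoms that meet?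

The charges are IAO charges and the bond orders are of Wiberg's kind, in the IAO basis, at B3LYP-D3(BJ)/def2-SVP. The optimised transition state has a C4-C9 distance of 2.29 Å at the transition state, set against a C4-C9 distance of 1.53 Å at the product end of the path. The forming bond shows a bond order of 0.24 for C4-C9 at the transition state, and C4-C9 stands at 23% of its change in bond order. For the two bonds drawn single in the reactant, the saddle point has a bond order of 1.32 for C5-C7 and a bond order of 1.20 for C1-C8. The three bonds drawn double in the reactant stand at a bond order of 1.40 for C4-C5, a bond order of 1.45 for C7-C1 and a bond order of 1.66 for C8-C9. For the ketene carbon the calculation has 0.45 e on C4 at the reactant end of the path and 0.41 e on C4 at the transition state. For the methylene end it has -0.29 e on C9 at the reactant end of the path and -0.32 e on C9 at the transition state. Where does this structure lie between the two ends, and does anything interrupt the path? The saddle point is early, and the path has a single stage.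

How high is the step, and where does it end? The level is M06-2X/def2-TZVP//B3LYP-D3(BJ)/def2-SVP in the gas phase and the energies are given in electronic energy, unless something else is named; a barrier is counted from the minimum at the reactant end of the path. The reactant faces a barrier of 8.5 kcal/mol in electronic energy above the minimum at the reactant end of the path at M06-2X/def2-TZVP//B3LYP-D3(BJ)/def2-SVP in the gas phase. The ring closure ends with a reaction energy in electronic energy between the minima at the two ends of the path at M06-2X/def2-TZVP//B3LYP-D3(BJ)/def2-SVP in the gas phase that comes to -32.3 kcal/mol.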